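`CC(=O)OC[C:9]#[N+:8][CH-:1]/[CH:5]=[CH:4]/C`

Notes to self on this ring closure, for rereading later. Start from the drawing. C9 carries a methylene group, and that methylene holds the oxygen of an acetate ester. C9 is triple-bonded to N8, and N8 has the formal plus charge. N8 is also bonded to C1, a carbon with one hydrogen and the formal minus charge. C1 is joined to C5, and C5 is double-bonded to C4. C4 has one hydrogen and a methyl group. The reaction as drawn is `CC(=O)OC[C:9]#[N+:8][CH-:1]/[CH:5]=[CH:4]/C>>CC(=O)OC[C:9]1=[N:8][CH:1]=[CH:5][C@@H:4]1C`.

Read the chain of atoms in order: C9, N8, C1, C5, C4. The two ends of that chain are the atoms that join. Across the arrow one bond forms, C9-C4, and it closes a five-membered ring made of those same five atoms. C1-C5 rises to a double bond. C5-C4 drops to a single bond. C9-N8 drops from a triple to a double bond. The ester side chain stays on C9 and the methyl group stays on C4. The drawn product has no formal charges, and C4 is a stereocentre there.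

The step drawn here, read from left to right, is a 1,5-electrocyclisation of a C-vinyl nitrile ylide.

For the numbers below, energies are given in electronic energy at B3LYP-D3(BJ)/def2-SVP in the gas phase and a barrier is counted from the minimum at the reactant end of the path, unless something else is named. And bond orders are Wiberg bond orders in the IAO basis.

Now walk along the path from the reactant end. Look at C9 and C4, the atoms that have to meet. The point at 3% of the stretch of the path in which the bonds change has an electronic energy at B3LYP-D3(BJ)/def2-SVP in the gas phase of 10.1 kcal/mol above the minimum at the reactant end of the path, with 2.82 Å for C9-C4 (bond order 0.13).

Where does the transition state lie? The transition state lies at 37% of the stretch of the path in which the bonds change. How high does it stand? The path has a barrier that comes to 13.1 kcal/mol above the minimum at the reactant end of the path, in electronic energy at B3LYP-D3(BJ)/def2-SVP in the gas phase. Alongside it stands a barrier that comes to 10.8 kcal/mol above the minimum at the reactant end of the path, in electronic energy at ωB97M-V/def2-TZVP//B3LYP-D3(BJ)/def2-SVP in the gas phase. Early or late, going by the forming bond? Early or late is judged here by the bond order: the forming bond has come 25% of its way at the transition state (early under 40%, late over 60%), which makes it early; the place on the way, in per cent of the stretch, is a second measure. Along the path the bonds change in one stage.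

At which place on the stretch does C9-C4 reach its midpoint? C9-C4 is half changed at 56% of the stretch of the path in which the bonds change.

Take C9-C4 once more. The point at 73% of the stretch of the path in which the bonds change has an electronic energy at B3LYP-D3(BJ)/def2-SVP in the gas phase of 2.4 kcal/mol above the minimum at the reactant end of the path, with 1.96 Å for C9-C4 (bond order 0.74). At 73% of that stretch the path is not yet at its end: the energy there lies 38.1 kcal/mol above the minimum at the product end of the path. The step has a reaction energy of -35.7 kcal/mol between the minima at the two ends of the path, in electronic energy at B3LYP-D3(BJ)/def2-SVP in the gas phase. B3LYP-D3(BJ)/def2-SVP puts this step's reaction energy too high: on the same geometries ωB97M-V/def2-TZVP gives -44.5 kcal/mol.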